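How high is the barrier of this reaction, and what margin do I keep when I meet another reaction of its class?

Let's begin with what sits on the reacting atoms in `O=[C:4]=[CH2:9].c1csc([C:1]#[CH:6])c1>>O=[C:4]1[CH2:9][CH:6]=[C:1]1c1cccs1`: oxygen on C4, two hydrogens on C9, a thiophene ring on C1 and one hydrogen on C6.

The step drawn here, read from left to right, is a [2+2] cycloaddition of a ketene with an alkyne to a cyclobutenone.

Take the ketene. Its three heavy atoms stand in a row: oxygen, C4, C9. C4 is the middle carbon, with a double bond to the oxygen and a double bond to C9, and it bears no hydrogen. C9 is the methylene end.

Now the alkyne. Its triple bond joins C1 to C6. C6 is the terminal carbon. C1 is attached to the thiophene ring through the ring carbon next to the sulfur. That ring has five members, four carbons and one sulfur, and none of its bonds is among those that change.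

The alkyne has two different ends and the ketene has two different carbons, so the drawing has to say which pairs with which. C9-C6 forms, joining the methylene end of the ketene to the terminal carbon of the alkyne. C4-C1 forms, joining the middle carbon of the ketene to the carbon that bears the thiophene ring. C9-C4 drops to a single bond. C1-C6, a triple bond in the alkyne, is a double bond in the product.

The product has a new ring of four carbons, C4, C9, C6 and C1. C4 is now a ring carbonyl carbon, C9 a ring methylene, C6 a ring carbon with one hydrogen, and C1 the ring carbon that carries the thiophene.

B3LYP-D3(BJ)/def2-SVP for energies, geometries and harmonic frequencies alike, ideal gases at 298.15 K and 1 atm each; in this class two molecules meet at the saddle point, and barriers count from the separated molecules.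

A Gibbs free energy of activation adds to the electronic barrier the changes in zero-point energy, thermal enthalpy and, times minus the temperature, entropy.

The barrier goes from 25.6 kcal/mol in electronic energy to 38.5 kcal/mol in free energy: by +12.9 kcal/mol.

Two molecules become one unit at the saddle point, so free motion turns into vibration: the entropy term alone comes to +12.1 kcal/mol.

Over 70 counted reactions of the class: a median of +11.9 kcal/mol, +10.2 kcal/mol to +13.6 kcal/mol for four in five; here it lies inside that range.

Adding 11.9 kcal/mol to the electronic barrier of each of these reactions gave the one in free energy to within 1.7 kcal/mol in at least four cases in five: the margin to keep.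

Here: 37.5 kcal/mol by the sum, 38.5 kcal/mol by the calculation: 1.0 kcal/mol apart, inside the margin.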